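Look at the drawing with me: `C[C@H]1C[C@H](N)CN1c1c(F)cn2c(=O)c(C(=O)O)[cH:9][c:7](-[c:8]3[cH:1]cc(F)c[c:10]3[F:6])[c:3]2[n:5]1`. Start at the far end, at the five-membered saturated ring. It carries a methyl group on a carbon beside its nitrogen and an amino group elsewhere on the ring. That ring nitrogen is bonded to a six-membered aromatic ring, which also holds a fluorine and the ring nitrogen N5. This ring is fused to a second six-membered ring, and the two share a bridgehead nitrogen and the carbon C3, which is bonded to N5. The second ring bears a carbonyl group and, on the next carbon, a carboxylic acid. Walk on from the acid-bearing carbon to C9, then to C7, and there the last ring hangs, a phenyl ring with two fluorines, joined through C8.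

Behind both geometries and energies stands OrbMol v2, which is a neural network potential. The moving part is the single bond C7-C8, with the fused core on one side and the phenyl ring on the other. What happens here is a rotation around the bond between two aromatic rings, by way of the flat form. Next to the axis, C9 bears a hydrogen, C3 belongs to a fused ring, C1 bears a hydrogen and C10 bears a fluorine.

The drawing leaves several things open. Which way round do the rings pass? How far out of line do they sit at each end of the motion? Does the bond C7-C8 stretch on the way? Which atoms come nearest each other on each edge? How much energy does the passage take?

Take the route first. In the flat form C3 lines up with C1, and C9 with C10. The passage with C3 facing C10 was not computed.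

Now the shape at the three points. At the top of the barrier the twist about C7-C8 comes to 0°; it is about 55° in the starting form and about 60° in the final form. At the top of the barrier the torsion C3-C7-C8-C10 comes to 180°. C7-C8 passes from 1.48 Å in the starting form to 1.50 Å at the top of the barrier and to 1.48 Å in the final form. The angle C7-C8-C1 moves from 122° through 123° at the top of the barrier to 122°. On the edge where C3 faces C1, the closest contact at the top of the barrier is N5···H1 at 2.05 Å. Where C9 passes C10, the nearest approach is H9···F6 at 1.94 Å.

Now the energies. The scale is gas-phase electronic energy, from the starting minimum. The passage over the top carries a barrier of 8.4 kcal/mol. The barrier belongs to a single initial conformer. The end minus the start comes to 0.2 kcal/mol, and the two count as level. The potential was trained to match ωB97M-V/def2-TZVPD.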